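`c1cc2[c:5]([C:4](=[O:7])[O-:10])[n:3][o:2][c:1]2cc1C1CC1`

Let me read the drawing before anything else. A carboxylate group sits on C5: C4 carries O7 and O10, and the negative charge is drawn on O10. C5 belongs to a five-membered ring. In that ring C5 is bonded to N3, N3 to O2, and O2 to C1. C1 is a carbon of the fused six-membered ring, and that ring carries a cyclopropyl group.

Now the step as written: `c1cc2[c:5]([C:4](=[O:7])[O-:10])[n:3][o:2][c:1]2cc1C1CC1>>[O:7]=[C:4]=[O:10].c1cc([C:5]#[N:3])[c:1]([O-:2])cc1C1CC1`. I go through the right side. C4 leaves with O7 and O10 as carbon dioxide. C5 and N3 end up as a cyano group. O2 stays on C1 and now carries the negative charge. Two bonds must break, C4-C5 and N3-O2.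

As drawn, from left to right, this step is a Kemp decarboxylation, in which a 1,2-benzisoxazole-3-carboxylate loses carbon dioxide as the N-O bond breaks, drawn as one step.

So I have my questions. How high is the climb to the saddle point? Does that height move when I change the kind of energy? Does it move when I change the level of theory? Where does the step end?

I need a convention before I quote anything. The level is ωB97M-V/def2-TZVP//B3LYP-D3(BJ)/ma-def2-SVP (with p functions on hydrogen) in a conductor-like polarizable continuum model of acetonitrile, the energies are given in electronic energy and a barrier is counted from the minimum at the reactant end of the path, unless something else is named; the geometries were optimised in that medium too.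

I start with the bare climb. The calculation gives a 28.5 kcal/mol barrier above the minimum at the reactant end of the path, in electronic energy at ωB97M-V/def2-TZVP//B3LYP-D3(BJ)/ma-def2-SVP (with p functions on hydrogen) in a conductor-like polarizable continuum model of acetonitrile.

Now I go through the kinds of energy one at a time. Zero-point energy comes in, and I note a 25.5 kcal/mol barrier above the minimum at the reactant end of the path, in electronic energy with zero-point energy at ωB97M-V/def2-TZVP//B3LYP-D3(BJ)/ma-def2-SVP (with p functions on hydrogen) in a conductor-like polarizable continuum model of acetonitrile.

The enthalpy of activation is the difference in enthalpy between the saddle point and the reactant minimum. For this step I write down a 26.0 kcal/mol barrier above the minimum at the reactant end of the path, in enthalpy at ωB97M-V/def2-TZVP//B3LYP-D3(BJ)/ma-def2-SVP (with p functions on hydrogen) in a conductor-like polarizable continuum model of acetonitrile.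

On to free energy, where I land on a 25.1 kcal/mol barrier above the minimum at the reactant end of the path, in free energy (harmonic, 1 atm) at ωB97M-V/def2-TZVP//B3LYP-D3(BJ)/ma-def2-SVP (with p functions on hydrogen) in a conductor-like polarizable continuum model of acetonitrile.

Now the low modes, and I get a 25.1 kcal/mol barrier above the minimum at the reactant end of the path, in free energy (low modes after Grimme, 1 atm) at ωB97M-V/def2-TZVP//B3LYP-D3(BJ)/ma-def2-SVP (with p functions on hydrogen) in a conductor-like polarizable continuum model of acetonitrile.

Then the standard state, and I have a 25.1 kcal/mol barrier above the minimum at the reactant end of the path, in free energy (harmonic, 1 M) at ωB97M-V/def2-TZVP//B3LYP-D3(BJ)/ma-def2-SVP (with p functions on hydrogen) in a conductor-like polarizable continuum model of acetonitrile.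

I apply both treatments at once and reach a 25.1 kcal/mol barrier above the minimum at the reactant end of the path, in free energy (low modes after Grimme, 1 M) at ωB97M-V/def2-TZVP//B3LYP-D3(BJ)/ma-def2-SVP (with p functions on hydrogen) in a conductor-like polarizable continuum model of acetonitrile.

That settles the kinds of energy, so I turn to the second variable, the level of theory. On the geometries optimised at B3LYP-D3(BJ)/ma-def2-SVP (with p functions on hydrogen), the saddle point's and those of the minima on both sides, the barrier in electronic energy above the minimum at the reactant end of the path in a conductor-like polarizable continuum model of acetonitrile comes to 20.9 kcal/mol at B3LYP-D3(BJ)/ma-def2-SVP (with p functions on hydrogen), 29.6 kcal/mol at M06-2X/def2-TZVP, 27.2 kcal/mol at ωB97X-D/def2-TZVP and 28.5 kcal/mol at ωB97M-V/def2-TZVP.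

One question is left: where does the step lead?

The step shows a reaction energy that comes to -24.0 kcal/mol between the minima at the two ends of the path, in electronic energy at ωB97M-V/def2-TZVP//B3LYP-D3(BJ)/ma-def2-SVP (with p functions on hydrogen) in a conductor-like polarizable continuum model of acetonitrile.

The path ends with a reaction energy that comes to -22.3 kcal/mol between the minima at the two ends of the path, in electronic energy at B3LYP-D3(BJ)/ma-def2-SVP (with p functions on hydrogen) in a conductor-like polarizable continuum model of acetonitrile.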